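Question: how high is the barrier of the step `COC(=O)[C@@:6]12[C@@](C)([N+](=O)[O-])C[C@@H:5]([CH:3]=[CH:8]1)[O:2][C:4]2=O>>COC(=O)[C:6]1=[CH:8][CH:3]=[CH:5]C[C@]1(C)[N+](=O)[O-].O=[C:4]=[O:2]`, and what margin carries over to a further step of its class? The step drawn here, read from left to right, is a retro-Diels-Alder loss of carbon dioxide from the bicyclic adduct of a 2-pyrone and an alkene. Two bonds have to break, C6-C4 and C5-O2, and no atoms that stood apart become bonded. Both bonds sit in `COC(=O)[C@:6]12[CH:8]=[CH:3][C@H:5](C[C@]1(C)[N+](=O)[O-])[O:2][C:4]2=O`, a bicyclic lactone whose bridgeheads are C6 and C5. Three bridges of two atoms each join these bridgeheads: C8 and C3, linked by a double bond and each bearing one hydrogen; C4 and O2, with C4 bearing the carbonyl oxygen; and a saturated pair made up of a quaternary carbon, bonded to C6, and a methylene group, bonded to C5. Any two bridges close a ring of six atoms with the bridgeheads. C6 bears a methyl ester group as its fourth substituent, and C5 bears one hydrogen. The quaternary carbon bears a methyl group and a nitro group. Breaking C6-C4 and C5-O2 frees the whole lactone bridge as `O=[C:4]=[O:2]`: O2-C4 rises to a double bond, and C4 now bears two doubly bonded oxygens. New in the remaining ring, `COC(=O)[C:6]1=[CH:8][CH:3]=[CH:5]C[C@]1(C)[N+](=O)[O-]`, are two double bonds: C6-C8 rises to a double bond, C3-C5 rises to a double bond, and C8-C3 drops to a single bond between them. C6 now holds the ester group on a doubly bonded carbon, and C5 bears its hydrogen as an alkene carbon next to the methylene group. In this class one molecule passes through the saddle point; level, geometries and harmonic frequencies: B3LYP-D3(BJ)/def2-SVP; an ideal gas, 298.15 K, 1 atm; barriers count from the reactant at its lowest located minimum. A Gibbs free energy of activation adds to the electronic barrier the changes in zero-point energy, thermal enthalpy and, times minus the temperature, entropy. -2.9 kcal/mol: that is the correction of this step, whose barrier is 27.7 kcal/mol in electronic energy and 24.8 kcal/mol in free energy. -0.8 kcal/mol is the entropy term by itself: translation and nearly all rotation of the single molecule carry through to the saddle point unchanged. The class is counted over 244 steps: their median correction is -3.0 kcal/mol, and four in five of them fall between -3.5 kcal/mol and -2.6 kcal/mol; the step told here lies inside that range. The rule to carry over: electronic barrier less 3.0 kcal/mol gives the barrier in free energy, within 0.5 kcal/mol for at least four in five counted steps. For this step the median correction gives 24.7 kcal/mol, the computed barrier 24.8 kcal/mol: a gap of 0.1 kcal/mol, inside the margin. On the same geometries the more reliable ωB97M-V/def2-TZVP gives this step an electronic barrier of 34.8 kcal/mol.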